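`CC[CH:7]=[C:2]=O.BrC=[C:4]=[O:8]`

Which bonds change when these two ketenes join, and how high is the barrier of that step? Let us take it slowly, from the drawing. An ethyl group and a hydrogen sit on C7, and C7 is doubly bonded to C2, which carries its own oxygen; on the other side, a carbon bearing a bromine and a hydrogen stands next to C4, and C4 is doubly bonded to O8: `CC[CH:7]=[C:2]=O.BrC=[C:4]=[O:8]>>CC[C@H:7]1[C:2](=O)[O:8]/[C:4]1=C/Br`. As drawn, from left to right, this step is a [2+2] cycloaddition of two ketenes to a 4-alkylidene beta-lactone (the diketene type).

Take the two molecules in turn. One of them, `CC[CH:7]=[C:2]=O`, runs from the ethyl group through C7 and C2 to a terminal oxygen. Its reacting atoms are C7 and C2, and the double bond from C2 to that terminal oxygen is drawn on both sides of the arrow. The other molecule, `BrC=[C:4]=[O:8]`, runs from the bromine through the carbon that bears it to C4 and on to O8. Here the reacting atoms are C4 and O8, and the double bond from C4 to the carbon with the bromine is likewise drawn on both sides of the arrow.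

Now the changes. Two bonds form: C7-C4 forms between the two molecules, and C2-O8 forms as the other link between them. C7-C2 drops to a single bond, and C4-O8 drops to a single bond.

The product, `CC[C@H:7]1[C:2](=O)[O:8]/[C:4]1=C/Br`, has a new ring of C7, C2, O8 and C4. In it C7 bears the ethyl group and a hydrogen, C2 bears its carbonyl oxygen, O8 bears C2 and C4, and C4 bears the exocyclic double bond to the carbon with the bromine.

Counted from the separated molecules; in this class two molecules meet at the saddle point; all at B3LYP-D3(BJ)/def2-SVP in the gas phase, the geometries and harmonic frequencies too. The energy that vibrations keep at absolute zero, the zero-point energy, differs between starting point and saddle point: that difference is added. A correction of +1.5 kcal/mol leads from 14.5 kcal/mol in electronic energy to 16.0 kcal/mol with zero-point energy. Four in five of 272 counted reactions of the class show a correction from +0.8 kcal/mol to +1.9 kcal/mol, median +1.3 kcal/mol. What to try on a further reaction of the class: add 1.3 kcal/mol, allow a margin of 0.6 kcal/mol; at least four cases in five stayed inside that. Here: 15.8 kcal/mol by the sum, 16.0 kcal/mol by the calculation: 0.2 kcal/mol apart, inside the margin.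

How often such an estimate holds was counted on some computed cases of the class; for further cases it may hold less often.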